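The reactant end of the path holds two separate molecules, and every bond between them is still to be made. The step as drawn is `C/[CH:2]=[N+:1](/C)[O-:4].CO[CH:5]=[CH2:7]>>CO[C@H:5]1[C@@H:2](C)[N:1](C)[O:4][CH2:7]1`.

As drawn, from left to right, this step is a 1,3-dipolar cycloaddition of a nitrone to an alkene.

Start with the nitrone, `C/[CH:2]=[N+:1](/C)[O-:4]`. C2 carries a methyl group and one hydrogen, and a double bond joins it to N1. N1 carries a second methyl group and O4, and the drawing puts the formal positive charge on N1 and the formal negative charge on O4. The alkene, `CO[CH:5]=[CH2:7]`, has a methoxy group on C5 and a double bond from C5 to C7, a methylene end.

The product, `CO[C@H:5]1[C@@H:2](C)[N:1](C)[O:4][CH2:7]1`, shows which bonds have to change. Two bonds form, C2-C5 and O4-C7. C2-N1 drops to a single bond, and C5-C7 drops to a single bond. The new ring holds five atoms: N1, C2, C5, C7 and O4, with O4 still bonded to N1. This path runs through the exo transition state.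

Two conventions come in here. Charges are IAO charges and bond orders are Wiberg bond orders in the IAO basis. Energies are given in electronic energy at B3LYP-D3(BJ)/def2-SVP in the gas phase and a barrier is counted from the complex of the two partners, unless something else is named. How far apart are C2 and C5, and O4 and C7, as the stretch in which the bonds change opens? 2% into the stretch of the path in which the bonds change, the electronic energy at B3LYP-D3(BJ)/def2-SVP in the gas phase stands at 10.6 kcal/mol above the complex of the two partners; C2-C5 is 2.74 Å long (bond order 0.05), O4-C7 is 2.53 Å long (0.06).

Where does the transition state lie along that stretch? 52% of the stretch of the path in which the bonds change lies before the transition state. Early or late is judged here by the bond orders: on average the two forming bonds have come 44% of their way at the transition state (early under 40%, late over 60%), which makes it central; the place on the way, in per cent of the stretch, is a second measure. In the calculation the climb to it comes out as a 26.5 kcal/mol barrier at B3LYP-D3(BJ)/def2-SVP in the gas phase, in electronic energy, above the complex of the two partners, set beside a 29.7 kcal/mol barrier at ωB97M-V/def2-TZVP//B3LYP-D3(BJ)/def2-SVP in the gas phase, in electronic energy, above the complex of the two partners.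

Do C2-C5 and O4-C7 change together, or one after the other? Along the path C2-C5 and O4-C7 change together. C2-C5 reaches half of its change at 56% of the stretch of the path in which the bonds change, and O4-C7 reaches half of its change at 57% of that stretch. The path runs in one stage.

Which lengths and bond orders do C2-C5 and O4-C7 reach toward the close of the stretch? 99% into the stretch of the path in which the bonds change, the electronic energy at B3LYP-D3(BJ)/def2-SVP in the gas phase stands at 3.7 kcal/mol below the complex of the two partners; C2-C5 is 1.65 Å long (bond order 0.90), O4-C7 is 1.53 Å long (0.91). The path goes on beyond the point at 99% of that stretch: the energy there is still 9.0 kcal/mol above the minimum at the product end of the path. The step as a whole carries a reaction energy of -12.7 kcal/mol at B3LYP-D3(BJ)/def2-SVP in the gas phase, in electronic energy, between the minima at the two ends of the path.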